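Here is the step as drawn: `C1CC([N+:9]([BH3-:4])=[CH2:1])C1>>C1CC([N:9]([BH2:4])[CH3:1])C1`. The molecule holds a saturated ring of four carbons. That ring hangs through one of its carbons on N9. N9 also bears B4 and is double-bonded to a methylene end, C1. On the left, N9 has a formal plus charge and B4 a formal minus charge. B4 carries three hydrogens, and H4 is one of them.

The step drawn here, read from left to right, is a hydride shift from boron to carbon in the Lewis adduct of a borane and an imine. The step starts from the Lewis adduct of the borane and the imine, and the B-N bond stays; the saddle point and the path are computed here for that adduct alone, in the gas phase.

From the drawing, H4-C1 forms and B4-H4 breaks. C1 ends as a methyl carbon on N9, so C1-N9 drops to a single bond. B4 is left with two hydrogens.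

How far apart are H4 and C1 at the top of the pass, and how much has the hold of B4 on H4 slackened? The path opens with B4-H4 measuring 1.22 Å at the reactant end of the path. At the saddle point the optimised structure has lengths of 2.04 Å for H4-C1 and 1.25 Å for B4-H4 at the transition state. The new bond ends up with H4-C1 measuring 1.10 Å at the product end of the path.

How far has each bond come in terms of bonding? The bond orders are of Wiberg's kind, in the IAO basis and the charges are IAO charges, at B3LYP-D3(BJ)/def2-SVP. H4-C1 has covered 7% of the way to its product bond order at the transition state, and B4-H4 has covered 15% of the way to its product bond order. The two bonds stand at an H4-C1 bond order of 0.07 and a B4-H4 bond order of 0.83. Where between the two ends does that put the structure? On average the two forming and breaking bonds stand at 11% of their change in bond order, and the transition state is early. The step has a synchronicity of 0.67 at the transition state.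

What is happening around nitrogen at that point? The calculation has a C1-N9 bond order of 1.56 at the transition state and a B4-N9 bond order of 0.63.

And what happens to the charge on the atom that leaves boron? The calculation sets -0.04 e on H4 at the reactant end of the path beside 0.00 e on H4 at the transition state. For boron itself, the pair is -0.36 e on B4 at the reactant end of the path and -0.27 e on B4 at the transition state. Along the way, the path has a single stage.

Now the cost of the passage. The level is ωB97M-V/def2-TZVP//B3LYP-D3(BJ)/def2-SVP in the gas phase, the energies are given in electronic energy with zero-point energy and a barrier is counted from the minimum at the reactant end of the path, unless something else is named. Getting H4 across takes a barrier of 27.5 kcal/mol in electronic energy with zero-point energy above the minimum at the reactant end of the path at ωB97M-V/def2-TZVP//B3LYP-D3(BJ)/def2-SVP in the gas phase. Where does the step end? It closes with a reaction energy that comes to -27.2 kcal/mol in electronic energy with zero-point energy between the minima at the two ends of the path at ωB97M-V/def2-TZVP//B3LYP-D3(BJ)/def2-SVP in the gas phase.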